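Notes to self on this one: `CO[C:5]([CH:7]=[CH2:9])=[CH2:1].O=C1CC[CH:2]=[C:6]1Br>>CO[C:5]1=[CH:7][CH2:9][C@@H:2]2CCC(=O)[C@:6]2(Br)[CH2:1]1`. Read the drawing first. In `[CH2:9]=[CH:7][C:5](=[CH2:1])OC`, C5 carries the methoxy group and is bonded to C1 and C7, and C1 and C9 are the two methylene ends of the chain. The other partner, `O=C1CC[CH:2]=[C:6]1Br`, is a cyclic ketone with five ring atoms. On that partner C6 carries the bromine and is bonded to the carbonyl carbon, while C2 carries one hydrogen and is bonded to a ring methylene.

The step drawn here, read from left to right, is a Diels-Alder reaction.

Two bonds form: C9-C2 and C1-C6. C2-C6 drops to a single bond. C7-C5 rises to a double bond. C9-C7 drops to a single bond, and C5-C1 drops to a single bond too. The atoms C1, C5, C7, C9, C2 and C6 make up the ring of six atoms at the transition state, which is endo.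

Now the forecast from the structures alone. The forecaster reasoned that the methoxy group enriches the diene and that the carbonyl group makes C2-C6 an acceptor. That match should ease the approach of the two partners. The forecaster argued that joining C1 to C6 mismatches the charges, and that the quaternary carbon bearing bromine should cost something as well. The forecaster judged the barrier by weighing that help against those two penalties. For the reaction energy, the forecaster reasoned that trading pi bonds for sigma bonds should release a lot of energy, with the enol ether conjugation kept in the product. It expected the new six-membered ring fused to the five-membered ring to add to that. It expected the quaternary carbon bearing bromine to take a little back.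

Time for energies. Unless the sentence names something else, read every energy as electronic energy at ωB97M-V/def2-TZVP on geometries from B3LYP-D3(BJ)/def2-SVP in the gas phase and every barrier as measured from the separated molecules.

How high does the saddle point stand? The calculation finds a barrier that comes to 20.0 kcal/mol above the separated molecules, in electronic energy at ωB97M-V/def2-TZVP//B3LYP-D3(BJ)/def2-SVP in the gas phase. The blind forecast of 20.0 kcal/mol for the barrier in electronic energy above the separated molecules at ωB97M-V/def2-TZVP//B3LYP-D3(BJ)/def2-SVP in the gas phase turned out exactly right, which counts as a hit.

That count starts from the separated molecules. The two partners also form a complex, and from that minimum the same saddle point has a barrier that comes to 25.8 kcal/mol above the complex of the two partners, in electronic energy at ωB97M-V/def2-TZVP//B3LYP-D3(BJ)/def2-SVP in the gas phase. The two zeros can also be set side by side where the geometries were optimised: counted from the complex of the two partners the barrier in electronic energy at B3LYP-D3(BJ)/def2-SVP in the gas phase is 8.3 kcal/mol higher than counted from the separated molecules. One caution: in a basis of this size each partner borrows the other's basis functions once the two are close, which lowers the complex and the transition state by a few kcal/mol against the separated molecules (basis-set superposition).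

Next question: what happens to the barrier when the geometries stay put and the energy method changes? The barrier in electronic energy above the separated molecules in the gas phase, always with the saddle point and the minima on both sides as optimised at B3LYP-D3(BJ)/def2-SVP, comes to 12.2 kcal/mol at B3LYP-D3(BJ)/def2-SVP, 11.7 kcal/mol at B3LYP-D3(BJ)/6-31G(d), 17.2 kcal/mol at B3LYP-D3(BJ)/def2-TZVP, 14.3 kcal/mol at PBE0-D3(BJ)/def2-TZVP and 20.0 kcal/mol at ωB97M-V/def2-TZVP. Swapping the basis set alone, in electronic energy in the gas phase, the change from B3LYP-D3(BJ)/def2-SVP to B3LYP-D3(BJ)/6-31G(d)//B3LYP-D3(BJ)/def2-SVP moves the barrier, counted from the separated molecules, by 0.5 kcal/mol: the two values count as about the same. With a second basis set, in electronic energy in the gas phase, the change from B3LYP-D3(BJ)/def2-SVP to B3LYP-D3(BJ)/def2-TZVP//B3LYP-D3(BJ)/def2-SVP raises the barrier, counted from the separated molecules, by 5.0 kcal/mol. Swapping functional and basis set both, in electronic energy in the gas phase, the change from B3LYP-D3(BJ)/def2-SVP to PBE0-D3(BJ)/def2-TZVP//B3LYP-D3(BJ)/def2-SVP raises the barrier, counted from the separated molecules, by 2.1 kcal/mol.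

Last, where the step leads. The path has a reaction energy that comes to -34.8 kcal/mol between the minima at the two ends of the path, in electronic energy at ωB97M-V/def2-TZVP//B3LYP-D3(BJ)/def2-SVP in the gas phase. The optimisation method gives a reaction energy that comes to -32.0 kcal/mol between the minima at the two ends of the path, in electronic energy at B3LYP-D3(BJ)/def2-SVP in the gas phase. The step also has a reaction energy that comes to -44.5 kcal/mol between the separate, relaxed molecules of the two sides, in electronic energy at ωB97M-V/def2-TZVP//B3LYP-D3(BJ)/def2-SVP in the gas phase. The blind forecast of -33.0 kcal/mol for the reaction energy in electronic energy between the separate, relaxed molecules of the two sides at ωB97M-V/def2-TZVP//B3LYP-D3(BJ)/def2-SVP in the gas phase turned out 11.5 kcal/mol too high.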